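What sits at the reacting atoms can be read off the drawing: `[CH:6]#[N+:3][CH2-:7].O=C(c1ccco1)[CH:2]=[CH2:4]>>O=C(c1ccco1)[C@@H:2]1[CH:6]=[N:3][CH2:7][CH2:4]1`. The step drawn here, read from left to right, is a 1,3-dipolar cycloaddition of a nitrile ylide to an alkene.

The ylide carries no substituent beyond hydrogen. Its chain runs C6, N3, C7: C6 is a terminal carbon with one hydrogen, N3 bears the formal positive charge, and C7 is a methylene end with the formal negative charge. The alkene partner is a vinyl ketone. C2, the inner alkene carbon, has one hydrogen and is bonded directly to the carbonyl carbon. That carbonyl carbon also bears a furan ring, attached through the ring carbon next to the ring oxygen. C4, the outer alkene carbon, is a terminal methylene with two hydrogens. The ketone group thus stands on C2, and nothing but hydrogen stands on C4. The carbonyl group and the furan ring lie outside the bonds that change.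

Two bonds form between the partners. C6-C2 forms between the hydrogen-bearing end of the ylide and the inner alkene carbon, and C7-C4 forms between the methylene end of the ylide and the terminal alkene carbon. C2-C4 drops to a single bond.

What is new in the product is a five-membered ring, with C6, N3 and C7 from the ylide and C2 and C4 from the ketone. C6 keeps its hydrogen and has a double bond to N3, drawn as a triple bond in the ylide. N3 and C7 carry no formal charge in the product. C2 bears the ketone group and one hydrogen, and it is drawn as a stereocentre with one defined configuration.

Electronic energies in the gas phase, barriers from the complex of the two partners; both levels on geometries from B3LYP-D3(BJ)/def2-SVP. The two molecules first bind to a complex that lies 6.0 kcal/mol below them at M06-2X/def2-TZVP; from the separated molecules the saddle point stands at 0.1 kcal/mol: the barriers here count from the complex, where the climb starts. The barrier of this step: 6.1 kcal/mol at M06-2X/def2-TZVP; 5.8 kcal/mol at ωB97M-V/def2-TZVP; the move, -0.3 kcal/mol. The 193 steps of its class computed alike show 0.0 kcal/mol in the median for that change, eight of ten between -0.3 kcal/mol and +0.5 kcal/mol: this step lies at the lower edge of that span. A small median move, 0.0 kcal/mol: what counts on a next step of this class computed alike is the allowance, 0.5 kcal/mol around the barrier at M06-2X/def2-TZVP with the median added: it held in eight of ten or more of these steps. For this step the sum is 6.1 kcal/mol and the barrier at ωB97M-V/def2-TZVP 5.8 kcal/mol: 0.3 kcal/mol apart, within the allowance; without the median added the miss is 0.3 kcal/mol; this step is one of the 193 steps counted.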